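`CC(N)(C#N)[C:3](O)=[O:5].[H][H]>>CC(N)(C#N)[CH:3](O)[OH:5]`

Which has come furthest at the transition state: the bond between the two hydrogen atoms of dihydrogen, the new bond from the acid carbon to hydrogen, or the new bond from the carbonyl oxygen to hydrogen?

The acid `CC(N)(C#N)[C:3](O)=[O:5]` has a quaternary carbon that holds a methyl group, an amino group, a cyano group and the carboxylic acid group. Dihydrogen `[H][H]` adds across the carbonyl double bond of that acid group and gives the diol `CC(N)(C#N)[CH:3](O)[OH:5]`. C3-Ha forms, O5-Hb forms and Hb-Ha breaks, within a ring of four reacting atoms at the transition state.

In the calculation the reactant end of the path is one complex in which the two partners lie side by side.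

Bond by bond, the Wiberg order (IAO basis, at B3LYP-D3(BJ)/def2-SVP) at the reactant end of the path, then at the transition state, then at the product end: C3-Ha 0.00, 0.32, 0.92; O5-Hb 0.01, 0.30, 0.85; Hb-Ha 0.99, 0.31, 0.00; C3-O5 1.80, 1.18, 0.97.

Of the two new bonds and the bond within dihydrogen, among the bonds that form or break the one furthest along at the transition state is Hb-Ha, which breaks, at 69% of its change in bond order; the one least far along is O5-Hb, which forms, at 34%.

Again reactant end, transition state, product end of the path: the named atoms' IAO charges, at B3LYP-D3(BJ)/def2-SVP, in e: Ha -0.02, -0.18, 0.11; Hb 0.01, 0.31, 0.35; O5 -0.44, -0.61, -0.54; C3 0.51, 0.50, 0.27.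

Ha is the hydrogen that ends up on the former carboxyl carbon, next to the quaternary carbon and the two hydroxyl groups; of the three places it is at the transition state that Ha is most negative: by 0.16 e against the reactant end of the path, by 0.29 e against the product end.

O5 is the carbonyl oxygen of the acid group, drawn as a hydroxyl oxygen in the diol, and among the named atoms Ha and O5 have become more negative on the way to the transition state, by 0.16 e and 0.17 e, more than any other.

Hb is the other hydrogen of dihydrogen, the one that becomes the hydroxyl hydrogen on the former carbonyl oxygen; on the way to the transition state Hb has become more positive by 0.30 e: the largest such shift among the named atoms.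

Reactant end of the path, transition state, product end: in that order, the sum of the Wiberg orders of the changing bonds that end at one atom: Ha (C3-Ha and Hb-Ha): 0.99, 0.63, 0.92, the transition state's the lowest of the three; O5 (O5-Hb and C3-O5): 1.81, 1.48, 1.82, the transition state's the lowest of the three; Hb (O5-Hb and Hb-Ha): 1.00, 0.61, 0.85, the transition state's the lowest of the three.

Lowest at the transition state, by 0.10 or more against both ends, in 95, neither lowest nor highest by that much in 5, highest in 0: that is how the sum of the orders of an atom's changing bonds stands in every 100 named atoms, in the steps computed for this set as this one was, that have two or more such bonds and are more negative at the transition state than at either end of the path; Ha is among the 95 with the lowest sum at the transition state.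

For this addition of dihydrogen across the carbonyl group of the acid the calculation gives a 68.1 kcal/mol barrier in electronic energy above the separated molecules at ωB97M-V/def2-TZVP//B3LYP-D3(BJ)/def2-SVP in the gas phase.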